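Which groups sit on the reacting atoms in `CCC(=O)[N-:6][N+:7](C)=[CH2:3].[CH:4]#[CH:5]>>CCC(=O)[N:6]1[N:7](C)[CH2:3][CH:4]=[CH:5]1`? N6 carries the propanoyl group through its carbonyl carbon and bears a formal negative charge. Its neighbour N7 carries a methyl group and bears a formal positive charge. N7 is double-bonded to C3, a methylene end with two hydrogens and no other group. In acetylene, C4 and C5 are joined by a triple bond and carry one hydrogen each, with no substituent on either carbon.

Where does the alkyne attach? The three atoms C3, N7 and N6 form a chain, and its two ends are C3 and N6. The product as drawn links these ends to the two alkyne carbons: C3 to C4 and N6 to C5.

Which bonds change, then? Two bonds form, C3-C4 and N6-C5, and both belong to the same step. C3-N7 drops to a single bond. C4-C5 drops from a triple to a double bond. The nitrogen-nitrogen bond is single on both sides of the arrow, and no bond breaks. Both formal charges are gone in the product, which is neutral as drawn.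

What does the product look like? N6, N7, C3, C4 and C5 close a five-membered ring. The propanoyl group stays on N6 and the methyl group on N7. C3 is now a ring methylene between N7 and C4, and the ring double bond C4-C5 has C5 attached to N6. The two carbons of acetylene are alike as drawn, so one constitution of the product can arise from these partners.

Each number in a solvent rests on single points at the gas-phase geometries, in electronic energy at B3LYP-D3(BJ)/def2-SVP, and is set against the gas phase; the barrier is counted from the complex of the two partners; up to 0.5 kcal/mol counts as about the same. The calculation finds for this step a barrier of 10.8 kcal/mol in the gas phase.

The conductor-like model raises the barrier by 1.1 kcal/mol in acetonitrile and raises it by 0.7 kcal/mol in toluene. SMD raises the barrier by 0.3 kcal/mol in acetonitrile and leaves it unchanged to the tenth of a kcal/mol in toluene: both count as about the same as in the gas phase. For acetonitrile SMD leaves the barrier 0.8 kcal/mol below the conductor-like model's, the larger of the two gaps between the models.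

Charges are IAO charges. The labelled atoms are the methylene carbon C3, the nitrogens N6 and N7 and the alkyne carbons C4 and C5: C3-C4 and N6-C5 are the new bonds, C3-N7 drops to a single bond and C4-C5 drops to a double bond. At the transition state the labelled atoms bear 0.19 e less charge, signs aside, than at the reactant end of the path. Of every 100 steps computed alike whose labelled atoms bear over 0.10 e less charge, signs aside, at the transition state, acetonitrile in the conductor-like model lowers the barrier in 31, leaves it about the same in 36 and raises it in 33: this step is one of the 33 with the higher barrier; in SMD acetonitrile leaves this step's barrier about the same.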